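Take the reactant end of the path, where every ring bond of `CCC(=O)[C:8]1=[CH:9][C:2](=O)[C@@H:5]1OC` stands as drawn. C2 carries the carbonyl oxygen of the ring, C5 carries a hydrogen and the methoxy group, C8 carries the propanoyl group and C9 carries a hydrogen. C8 and C9 share the double bond of the four-membered ring, and the ring runs C2, C9, C8, C5 and back to C2. The reaction as drawn is `CCC(=O)[C:8]1=[CH:9][C:2](=O)[C@@H:5]1OC>>CCC(=O)/[C:8]([CH:9]=[C:2]=O)=[CH:5]/OC`. The step drawn here, read from left to right, is an electrocyclic ring opening of a cyclobutenone to a vinylketene.

Reading the two sides against each other, C2-C5 breaks, so the ring is gone on the right-hand side and an open chain runs C2, C9, C8, C5. In the drawing C2-C9 rises to a double bond, which leaves C2 with two double bonds, one to oxygen and one to C9. C8-C5 rises to a double bond as well, and C9-C8 drops to a single bond. The propanoyl group stays on C8 and the methoxy group stays on C5 on both sides. The stereocentre at C5 is gone on the right-hand side, where C5 is a doubly bonded carbon carrying its hydrogen and the methoxy group. What is open is the energy along this path and the state of C2-C5 on the way.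

Here the level is B3LYP-D3(BJ)/def2-SVP in the gas phase, energies are told in electronic energy and a barrier is measured from the minimum at the reactant end of the path, save where something else is named. Bond orders are Wiberg bond orders in the IAO basis. The atoms to look at are C2 and C5: at 28% of the stretch of the path in which the bonds change, the electronic energy at B3LYP-D3(BJ)/def2-SVP in the gas phase is 23.6 kcal/mol above the minimum at the reactant end of the path, with C2-C5 at 1.89 Å (bond order 0.68). Where does the transition state lie? The transition state lies at 50% of the stretch of the path in which the bonds change. How high is the transition state? The calculation gives a barrier that comes to 29.7 kcal/mol in electronic energy above the minimum at the reactant end of the path at B3LYP-D3(BJ)/def2-SVP in the gas phase. Beside it stands a barrier that comes to 34.2 kcal/mol in electronic energy above the minimum at the reactant end of the path at ωB97M-V/def2-TZVP//B3LYP-D3(BJ)/def2-SVP in the gas phase. How far has the bond change come at the transition state? Judged by how far the bond change has come at the transition state, 55% (under 40% early, over 60% late), the transition state is central; the per cent of the stretch says where it lies on the way, which is another measure. The path runs in one stage. At what point of the stretch does C2-C5 reach the midpoint of its change? C2-C5 reaches half of its change at 46% of the stretch of the path in which the bonds change.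

Beyond the transition state the pair to look at is again C2 and C5: at 94% of the stretch of the path in which the bonds change, the electronic energy at B3LYP-D3(BJ)/def2-SVP in the gas phase is 15.1 kcal/mol above the minimum at the reactant end of the path, with C2-C5 at 2.45 Å (bond order 0.11). At 94% of that stretch the path is not yet at its end: the energy there lies 30.1 kcal/mol above the minimum at the product end of the path. The step as drawn has a reaction energy of -15.0 kcal/mol in electronic energy between the minima at the two ends of the path at B3LYP-D3(BJ)/def2-SVP in the gas phase.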